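`C[C:5]#[N+:2][CH2-:3].CCC[C:6](C)=[CH2:1]`

A methyl group sits on C5, next to N2, and N2 also carries the methylene end C3, which bears the negative formal charge; on the alkene, a methyl group and a propyl chain share C6, and C1 is a bare methylene end. The reaction as drawn is `C[C:5]#[N+:2][CH2-:3].CCC[C:6](C)=[CH2:1]>>CCC[C@@:6]1(C)[CH2:3][N:2]=[C:5](C)[CH2:1]1`. Bonds C5-C1 and C3-C6 form, the triple bond C5-N2 drops to a double bond, and the double bond C1-C6 drops to a single bond. The product holds a five-membered ring with one carbon-nitrogen double bond.

The step drawn here, read from left to right, is a 1,3-dipolar cycloaddition of a nitrile ylide to an alkene.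

From the structures one would expect a high-energy dipole with a small orbital gap to the alkene, and that should keep the barrier low even with alkyl groups alone on the alkene. The forecaster reasoned that the alkene offered no strong electronic activation. Bonding C3 to the fully substituted carbon C6 should cost some energy, and the methyl group on C5 should add a further cost. The barrier would therefore sit somewhat above that of the bare dipole with ethylene. The reaction energy should be strongly negative. Loss of the charge separation of the ylide would alone release a large amount of energy, and the alkyl groups on the alkene should add only a small cost in the ring.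

What follows is electronic energy at ωB97M-V/def2-TZVP on geometries from B3LYP-D3(BJ)/def2-SVP in the gas phase, with each barrier counted from the separated molecules, wherever nothing else is named. The calculation finds a 9.7 kcal/mol barrier above the separated molecules, in electronic energy at ωB97M-V/def2-TZVP//B3LYP-D3(BJ)/def2-SVP in the gas phase. The blind forecast of 9.0 kcal/mol for the barrier in electronic energy above the separated molecules at ωB97M-V/def2-TZVP//B3LYP-D3(BJ)/def2-SVP in the gas phase was 0.7 kcal/mol too low, which counts as a hit.

Next comes a 10.5 kcal/mol barrier above the separated molecules, in electronic energy with zero-point energy at ωB97M-V/def2-TZVP//B3LYP-D3(BJ)/def2-SVP in the gas phase. Enthalpy gives a 10.2 kcal/mol barrier above the separated molecules, in enthalpy at ωB97M-V/def2-TZVP//B3LYP-D3(BJ)/def2-SVP in the gas phase. Free energy comes to a 22.5 kcal/mol barrier above the separated molecules, in free energy (harmonic, 1 atm) at ωB97M-V/def2-TZVP//B3LYP-D3(BJ)/def2-SVP in the gas phase.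

The treatment of low modes after Grimme gives each vibration an entropy between that of a harmonic oscillator and that of a free rotor, closer to the rotor the softer the vibration, and it leaves zero-point energy and enthalpy harmonic. This treatment yields a 23.0 kcal/mol barrier above the separated molecules, in free energy (low modes after Grimme, 1 atm) at ωB97M-V/def2-TZVP//B3LYP-D3(BJ)/def2-SVP in the gas phase. The other standard state gives a 20.6 kcal/mol barrier above the separated molecules, in free energy (harmonic, 1 M) at ωB97M-V/def2-TZVP//B3LYP-D3(BJ)/def2-SVP in the gas phase for the harmonic treatment. On that same standard state, the low-mode treatment yields a 21.1 kcal/mol barrier above the separated molecules, in free energy (low modes after Grimme, 1 M) at ωB97M-V/def2-TZVP//B3LYP-D3(BJ)/def2-SVP in the gas phase.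

The path ends with a -73.6 kcal/mol reaction energy between the minima at the two ends of the path, in electronic energy at ωB97M-V/def2-TZVP//B3LYP-D3(BJ)/def2-SVP in the gas phase. The same path shows a -65.5 kcal/mol reaction energy between the minima at the two ends of the path, in electronic energy at B3LYP-D3(BJ)/def2-SVP in the gas phase. The step has a -77.1 kcal/mol reaction energy between the separate, relaxed molecules of the two sides, in electronic energy at ωB97M-V/def2-TZVP//B3LYP-D3(BJ)/def2-SVP in the gas phase. The blind forecast of -65.0 kcal/mol for the reaction energy in electronic energy between the separate, relaxed molecules of the two sides at ωB97M-V/def2-TZVP//B3LYP-D3(BJ)/def2-SVP in the gas phase was 12.1 kcal/mol too high.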